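The forecaster could see the structures, the bonds that change, the level and the medium. What it could not see was any number of the calculation. The reaction as drawn is `c1c(Cl)ccc(C(=O)c2c(N)scc2C[N:8](C(C)C)C(C)C)c1.[CH3:9][Cl:5]>>[CH3:9][N+:8](C(C)C)(C(C)C)Cc1c(C(=O)c2ccc(Cl)cc2)c(sc1)N.[Cl-:5]`.

The change drawn is a displacement of halide from an alkyl halide by a tertiary amine.

What do the structures show? In the substrate, N8 carries two isopropyl groups and a methylene group bonded to a thiophene ring. That ring also bears an amino group and a ketone carbonyl joined to a chlorophenyl ring. C9 is the carbon of the chloromethane, bonded to Cl5 and three hydrogens. N8-C9 forms and C9-Cl5 breaks. In the product N8 bears four carbon groups and a positive charge, and chloride is the second product.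

What barrier should such a step have? The forecaster reasoned that two neutral partners becoming an ion pair would pay dearly for the separated charges. The forecaster thought that the alkyl groups on N8 should make it electron-rich and help the reaction. The branched isopropyl groups were expected to repel the incoming methyl carbon and to raise the barrier. The forecaster assumed that the polarisable framework, the amino group and the ketone dipole could offer the charges a small stabilisation. The forecaster concluded that the balance of these effects should give a barrier below that of the simplest amine.

How long should the two changing bonds be at the saddle point? The forecaster reasoned that N8 could come close only after C9-Cl5 had stretched a good deal. C9-Cl5 was expected to lie well beyond its normal length. N8-C9 should stay clearly longer than its final bond.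

How high is the barrier? The origin of both energies and geometries is a neural network potential, OrbMol v2. Gas-phase electronic energy is meant, measured from the two partners' complex, where nothing else is named. The step comes out with a 34.1 kcal/mol barrier. The blind guess of 30.0 kcal/mol for the barrier came out 4.1 kcal/mol too low. One initial conformer stands behind the barrier.

What does the transition state look like? The optimised structure shows an angle N8-C9-Cl5 of 176° in the transition structure. Bond orders (Wiberg) and charges were computed with GFN2-xTB. In these terms the computation finds N8-C9 with a bond order of 0.41 at the saddle and C9-Cl5 with a bond order of 0.50.

How long is the forming bond? The computed geometries have N8-C9 measuring 1.49 Å in the path's last minimum and N8-C9 measuring 1.97 Å at the saddle point. The forecast of 2.00 Å for N8-C9 lay 0.03 Å too long.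

And the bond that breaks? Here the geometries have C9-Cl5 measuring 1.79 Å at the path's reactant end and C9-Cl5 measuring 2.33 Å in the transition structure. The forecast of 2.40 Å for C9-Cl5 lay 0.07 Å too long. The potential stands in for ωB97M-V with def2-TZVPD.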